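`C[C@@:8]1(c2cccc([N+](=O)[O-])c2)[CH:4]=[CH:7][CH2:5]1>>C/[C:8](c1cccc([N+](=O)[O-])c1)=[CH:4]/[CH:7]=[CH2:5]`

`C[C@@:8]1(CO)[CH:4]=[CH:7][CH2:5]1>>C/[C:8](CO)=[CH:4]/[CH:7]=[CH2:5]`

The pair shown is made of two reactions of a single class: from left to right as drawn, an electrocyclic ring opening of a cyclobutene each time.

In the 3-nitrophenyl member and the hydroxymethyl member alike, the reacting atoms are the four carbons C8, C4, C7 and C5, and a methyl group stands on C8. The left-hand side of each reaction is a four-membered carbon ring with one double bond in it. In that ring C8 is a quaternary carbon bonded to C4 and C5, C4 and C7 share the double bond, and C5 is a methylene carbon linking C7 to C8. The right-hand side of each is an open chain of the same four carbons with two double bonds, C8 at one end and C5, now a terminal methylene, at the other. C8-C5 breaks, so the ring is gone. C8-C4 rises to a double bond, C7-C5 rises to a double bond, and C4-C7 drops to a single bond.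

The one group that differs is the second substituent on C8. The 3-nitrophenyl member carries a benzene ring there, bonded through one ring carbon, with a nitro group at the meta position; the hydroxymethyl member carries a methylene carbon bearing a hydroxyl group. On both sides of each reaction this group stands directly on C8, an atom whose bonds change, while the nitro group and the hydroxyl oxygen lie further off.

Gas phase and electronic energy are common to the four reaction energies; a difference of 1.0 kcal/mol or less is too close to call; above that, the lower reaction energy is the more negative or less positive one; right-hand side less left-hand side, taken between the reactant and the product, each at its lowest located minimum: that is either member's reaction energy; the four numbers rest on the structures optimised at B3LYP-D3(BJ)/def2-SVP.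

Taken at B3LYP-D3(BJ)/def2-SVP, the reaction energy is -15.0 kcal/mol in the 3-nitrophenyl member's case and -11.4 kcal/mol in the hydroxymethyl member's: a difference of 3.6 kcal/mol, and the 3-nitrophenyl member lies lower.

The 3-nitrophenyl member's reaction energy at ωB97M-V/def2-TZVP amounts to -10.7 kcal/mol, the hydroxymethyl member's to -7.8 kcal/mol: a difference of 2.9 kcal/mol, and the 3-nitrophenyl member lies lower.

The difference, the hydroxymethyl member's reaction energy less the 3-nitrophenyl member's, is what a formal exchange would cost or give: the hydroxymethyl member's reaction forwards together with the 3-nitrophenyl member's backwards.

Between B3LYP-D3(BJ)/def2-SVP and ωB97M-V/def2-TZVP the shifts in reaction energy are +4.3 kcal/mol for the 3-nitrophenyl member, +3.6 kcal/mol for the hydroxymethyl member; the difference reads +3.6 kcal/mol at B3LYP-D3(BJ)/def2-SVP and +2.9 kcal/mol at ωB97M-V/def2-TZVP and so changes by 0.7 kcal/mol.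

In this class, where 177 pairs of 120 reactions are counted, the median sizes are 3.1 kcal/mol for the shift of a reaction energy and 0.7 kcal/mol for the change of a difference; in eight pairs out of ten the change stays at 1.6 kcal/mol or less; 114 pairs can be ranked at B3LYP-D3(BJ)/def2-SVP, and at ωB97M-V/def2-TZVP the ranking is unchanged in 95, reversed in none and lost, as too close, in 19; this pair was itself counted.

Looking ahead to the next pair of this class, estimate the difference at ωB97M-V/def2-TZVP by the one at B3LYP-D3(BJ)/def2-SVP; eight times out of ten the two lie within 1.6 kcal/mol; the ranking is kept in 95 of 114 ranked pairs; one reaction energy alone shifts by 3.1 kcal/mol in the median, at least double the 0.7 kcal/mol of a difference; the 1.6 kcal/mol reflects how the differences scatter, not how accurate either level is.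

Held against that rule, this pair's difference changes by 0.7 kcal/mol, within the rule's 1.6 kcal/mol; the ranking is the same both times: the 3-nitrophenyl member lies lower at B3LYP-D3(BJ)/def2-SVP and at ωB97M-V/def2-TZVP.

How often such an estimate holds was counted on some computed cases of the class; for further cases it may hold less often.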